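At the reactant end of the path, before any bond has started to change, stands `CCC(=O)/[CH:6]=[CH:3]/[CH2:4][B:8](OC)OC`. What does this molecule hold? Read from the left, an ethyl group sits on a carbonyl carbon, and that carbonyl carbon is bonded to C6. C6 carries one hydrogen and is joined by a double bond to C3, which also carries one hydrogen. The double bond is drawn trans. C3 is joined by a single bond to C4, a methylene carbon, and C4 is bonded to B8. B8 has three neighbours as drawn: C4 and the oxygens of two methoxy groups.

Where does the path end? It ends at `CCC(=O)[C@H:6]([CH:3]=[CH2:4])[B:8](OC)OC`. The atoms are the same, joined differently. B8 with its two methoxy groups stands on C6. C6 carries four single bonds, to hydrogen, the carbonyl carbon, C3 and B8, and it is a stereocentre, drawn with one configuration. C3 and C4 make up a vinyl group, with C4 as its methylene end.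

The step drawn here, read from left to right, is a 1,3-borotropic shift of an allylboron compound.

Which bonds change between these two ends? B8-C6 forms. B8-C4 breaks. C4-C3 rises to a double bond, and C3-C6 drops to a single bond. The double bond of the reactant lies between C6 and C3, and the double bond of the product lies between C3 and C4. One bond to boron is made and one is lost, and the boron atom keeps its two methoxy groups at both ends of the path. The carbonyl group stays bonded to C6 at both ends as well.

What stands at each reacting atom? C6, the carbon that gains boron, bears the carbonyl group with its ethyl group, along with one hydrogen. C4, the carbon that loses boron, bears two hydrogens and carries no other group. C3, between them in the chain, bears one hydrogen. B8, the atom that changes its carbon partner, bears the two methoxy groups.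

What shape does the transition state of this step have? In it, the carbonyl group on C6 is s-cis to the reacting C3-C6 double bond.

At B3LYP-D3(BJ)/def2-SVP in the gas phase: electronic energies, counted from the minimum at the reactant end of the path; a bond's progress is the share made of its change in Wiberg bond order between the path's two ends. This step's barrier is 35.9 kcal/mol and its reaction energy +2.1 kcal/mol. The saddle point has B8-C6 at 1.98 Å (bond order 0.38) and B8-C4 at 1.92 Å (bond order 0.45).

The 135 steps of its class, computed alike, have a median of 54% for how far the two forming and breaking bonds have come at the saddle point, and eight of ten lie between 49% and 59%; here it is 47% on the mean: this step lies under the lower end of that span. Halved at the median of their reaction energies, +4.5 kcal/mol, these steps show a median of 52% at the saddle points of the less uphill half and of 54% in the other half: 2 points apart, the less uphill half the less far along, but step by step the tie is weak (a correlation of +0.49 between reaction energy and progress; under +0.50): in this class the two halves do not part clearly; this step is of the less uphill half. The 154 classes computed alike, cut in three by their median reaction energies: in the most downhill third (-108.0 kcal/mol to -35.0 kcal/mol) the classes' saddle points lie at a median of 26%, in the middle third at 39%, in the third at the uphill end (-10.0 kcal/mol to +38.3 kcal/mol) at 51%; this step's class, at +4.5 kcal/mol, is of the last third; for related steps textbooks know this direction, the more downhill the earlier the saddle point, as the Hammond postulate. Within 5 points of the median of this step's class: there lie eight of ten or more of its steps, and so much a next step of the class has to allow for.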